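`C[C:8](=O)[C@@H:7](N)[CH2:1]C`

Four atoms carry every change in this step: C1, H1, C8 and C7, which form a ring of four reacting atoms at the saddle point. In the reactant `C[C:8](=O)[C@@H:7](N)[CH2:1]C`, C7 bears the amino group and is joined on one side to the carbonyl carbon C8 of the acetyl group and on the other to C1, a methylene carbon that holds a methyl group and the hydrogen H1. The whole reaction reads `C[C:8](=O)[C@@H:7](N)[CH2:1]C>>C/[CH:1]=[CH:7]/N.C[CH:8]=O`. Two bonds break and one forms. C1-H1 breaks, and the hydrogen goes across to the carbonyl carbon, where C8-H1 forms. C7-C8 breaks, which frees the acetyl carbon with its new hydrogen as `CC=O`. C7-C1 rises to a double bond, and what remains of the chain is `C/[CH:1]=[CH:7]/N`, with the amino group still on C7. One molecule thus gives two.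

The saddle point and the minima on both sides of it were optimised at B3LYP-D3(BJ)/def2-SVP in the gas phase; each of the other levels enters as a single point on these structures. How high is the barrier of such a transfer across four atoms? By how much does the number differ when the level is changed? For the convention of the energies, what follows is electronic energy at B3LYP-D3(BJ)/def2-SVP in the gas phase wherever nothing else is named, with each barrier counted from the minimum at the reactant end of the path.

The shifts are taken in turn, beginning with the level that keeps the basis set of the optimisation. For the saddle point of this hydrogen transfer, in electronic energy in the gas phase, the change from B3LYP-D3(BJ)/def2-SVP to B3LYP/def2-SVP//B3LYP-D3(BJ)/def2-SVP moves the barrier, counted from the minimum at the reactant end of the path, by 0.3 kcal/mol, which counts as about the same. The next level belongs to another family and has another basis set: in electronic energy in the gas phase, the change from B3LYP-D3(BJ)/def2-SVP to M06-2X/def2-TZVP//B3LYP-D3(BJ)/def2-SVP raises the barrier, counted from the minimum at the reactant end of the path, by 2.1 kcal/mol. For the third, in electronic energy in the gas phase, the change from B3LYP-D3(BJ)/def2-SVP to ωB97M-V/def2-TZVP//B3LYP-D3(BJ)/def2-SVP raises the barrier, counted from the minimum at the reactant end of the path, by 2.6 kcal/mol.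

The barriers themselves come in the same order of levels. As computed, with the saddle point and the minima on both sides kept as optimised at B3LYP-D3(BJ)/def2-SVP, the barrier in electronic energy above the minimum at the reactant end of the path in the gas phase comes to 75.7 kcal/mol at B3LYP-D3(BJ)/def2-SVP, 76.0 kcal/mol at B3LYP/def2-SVP, 77.8 kcal/mol at M06-2X/def2-TZVP and 78.3 kcal/mol at ωB97M-V/def2-TZVP.

What does the cleavage into two molecules cost from one end of the path to the other? The geometry's own level yields a reaction energy of 19.3 kcal/mol in electronic energy between the minima at the two ends of the path at B3LYP-D3(BJ)/def2-SVP in the gas phase. The single points on the two end minima then give a reaction energy of 17.9 kcal/mol in electronic energy between the minima at the two ends of the path at B3LYP/def2-SVP//B3LYP-D3(BJ)/def2-SVP in the gas phase. Next comes a reaction energy of 20.9 kcal/mol in electronic energy between the minima at the two ends of the path at M06-2X/def2-TZVP//B3LYP-D3(BJ)/def2-SVP in the gas phase. The series closes with a reaction energy of 21.8 kcal/mol in electronic energy between the minima at the two ends of the path at ωB97M-V/def2-TZVP//B3LYP-D3(BJ)/def2-SVP in the gas phase.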